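`O[c:4]1[n:2][cH:7][nH:1][cH:5]1`

Student: In this series of imidazoles where a hydrogen shifts from one ring carbon to its neighbour, what goes along with the barrier from member to member?

Tutor: Look at the one place that varies. It is the group on C4, and five groups are tried there: hydroxy, amino, methyl, hydrogen and methoxy. The reactants are `Oc1c[nH]cn1`, `Nc1c[nH]cn1`, `Cc1c[nH]cn1`, `c1c[nH]cn1` and `COc1c[nH]cn1`. Everything else in the five-membered ring is the same in each of them.

Now the part that all members share. Written out with labels for the hydroxy member, the reaction is `O[c:4]1[n:2][cH:7][nH:1][cH:5]1>>O[C@H:4]1[N:2]=[CH:7][NH+:1]=[C-:5]1`. In the reactant H5 sits on C5, the ring carbon next to the nitrogen N1 that bears a hydrogen. In the product the former H5 sits on C4, the neighbouring carbon, which is also bonded to the other ring nitrogen, N2. One bond forms, C4-H5, and one bond breaks, C5-H5. At the transition state the three atoms C4, C5 and H5 make a three-membered ring, and further changing bonds lie outside that ring. In the product as drawn, C4 carries four single bonds, C5 has no hydrogen and bears a formal negative charge, and N1 bears a formal positive charge.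

Where does the varied group sit relative to all this? Directly on C4, the atom that takes up H5. It is one bond away from C5, the atom that gives up H5. As drawn, the members fall into groups by the atom that is attached to C4. In the hydroxy and the methoxy member that atom is an oxygen, in the amino member a nitrogen, in the methyl member a carbon, and in the hydrogen member a hydrogen. The first three of these attached atoms carry lone pairs as drawn; the carbon and the hydrogen carry none.

How high are the barriers? A word on conventions comes before any number: energies are given in electronic energy at ωB97X-D3/def2-TZVP in the gas phase, unless something else is named, and a barrier is counted from the reactant as the data set optimised it. The energies at ωB97X-D3/def2-TZVP are those of the data set of Grambow, Pattanaik and Green; the set checked for each saddle point that the motion of the imaginary mode fits the bonds that change and reports no path followed down from any of them; bond orders, charges and any energy named at B3LYP-D3(BJ)/def2-SVP are ours, on the data set's geometries.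

I will set neighbours side by side instead of reciting five values. For the two members with oxygen and nitrogen on C4, the barrier in electronic energy at ωB97X-D3/def2-TZVP in the gas phase (above the reactant as the data set optimised it) for the amino member, 64.2 kcal/mol, is lower than that for the hydroxy member, 67.0 kcal/mol. Turning from nitrogen to carbon on C4, the barrier in electronic energy at ωB97X-D3/def2-TZVP in the gas phase (above the reactant as the data set optimised it) for the amino member, 64.2 kcal/mol, is higher than that for the methyl member, 63.1 kcal/mol. With carbon against hydrogen on C4, the barrier in electronic energy at ωB97X-D3/def2-TZVP in the gas phase (above the reactant as the data set optimised it) for the methyl member, 63.1 kcal/mol, and that for the hydrogen member, 63.3 kcal/mol, are about the same. The remaining pair brings in the second oxygen group: the barrier in electronic energy at ωB97X-D3/def2-TZVP in the gas phase (above the reactant as the data set optimised it) for the methoxy member, 66.1 kcal/mol, is higher than that for the hydrogen member, 63.3 kcal/mol. Across all five, the calculation gives a range of 3.9 kcal/mol between the smallest and the largest value of the barrier in electronic energy at ωB97X-D3/def2-TZVP in the gas phase (above the reactant as the data set optimised it) in the series.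

Now your real question, taken one quantity at a time. Begin with the geometry of the three-membered ring at the saddle point, and in it the bond that breaks. How long is C5-H5 there in each member? The optimised structures give, in rising order of the length of C5-H5 at the transition state: the hydrogen member, 1.35 Å, and the methyl member, 1.37 Å, about the same; the methoxy member, 1.45 Å, and the hydroxy member, 1.47 Å, and the amino member, 1.48 Å, about the same. Does that distance go along with the barrier?

Among the five members, in every pair that differs in both, the lower barrier in electronic energy at ωB97X-D3/def2-TZVP in the gas phase goes with the shorter C5-H5 distance at the transition state; in two further pairs the barrier differs though that distance does not.

The next quantity is read from bond orders instead of distances. For that we need one definition: bond orders are Wiberg bond orders in the IAO basis, at B3LYP-D3(BJ)/def2-SVP on the data set's geometries. For each of the two bonds to H5, one can ask what share of its whole change between reactant and product is present in the picture at the saddle point, and then take the mean of the two shares. The members come out, in rising order of the mean share of their change in bond order that the forming and breaking bonds have made at the transition state: the hydrogen member, 56%, and the methyl member, 59%, about the same; the methoxy member, 65%, and the hydroxy member, 67%, and the amino member, 68%, about the same. Some facts on single members belong beside this. On the side with hydrogen or carbon attached to C4, the transition state of the hydrogen member is central, and the transition state of the methyl member is central. On the side with a lone-pair atom attached to C4, the transition state of the hydroxy member is late, the transition state of the amino member is late, and the transition state of the methoxy member is late. Which of the two bonds to H5 has come further within one saddle point? For the hydroxy case, C5-H5 and C4-H5 are about equally far along at the transition state of the hydroxy member, and at the transition state of the hydrogen member, C5-H5 and C4-H5 are about equally far along. Does the mean share go along with the barrier?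

Among the five members, in every pair that differs in both, the lower barrier in electronic energy at ωB97X-D3/def2-TZVP in the gas phase goes with the smaller mean share of their change in bond order that the two forming and breaking bonds have made at the transition state; in two further pairs the barrier differs though that share does not.

The last quantity compares the reactant and the product and leaves the saddle point aside. Every product carries the same pair of formal charges on C5 and N1, and differs only in the group on the now saturated C4. For the three members with a lone-pair atom on C4 the calculation finds a reaction energy of 59.4 kcal/mol in electronic energy at ωB97X-D3/def2-TZVP in the gas phase (between the two sides as the data set optimised them) for the hydroxy member. Beside it stands a reaction energy of 57.6 kcal/mol in electronic energy at ωB97X-D3/def2-TZVP in the gas phase (between the two sides as the data set optimised them) for the methoxy member. The nitrogen case has a reaction energy of 56.6 kcal/mol in electronic energy at ωB97X-D3/def2-TZVP in the gas phase (between the two sides as the data set optimised them) for the amino member. For the other two members there is a reaction energy of 52.0 kcal/mol in electronic energy at ωB97X-D3/def2-TZVP in the gas phase (between the two sides as the data set optimised them) for the methyl member. Finally comes a reaction energy of 49.5 kcal/mol in electronic energy at ωB97X-D3/def2-TZVP in the gas phase (between the two sides as the data set optimised them) for the hydrogen member. Does the reaction energy go along with the barrier here?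

Among the five members, in every pair that differs in both, the lower barrier in electronic energy at ωB97X-D3/def2-TZVP in the gas phase goes with the lower reaction energy; in one further pair the barrier differs though the reaction energy does not.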